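Look at the groups around the reacting atoms in `C1CC1[N+:1](=[CH2:7])[O-:9].CC[C:5]#[CH:4]>>CC[C:5]1=[CH:4][O:9][N:1](C2CC2)[CH2:7]1`. N1 carries a cyclopropyl ring, C7 is a bare methylene end, and O9 bears the negative formal charge. On the alkyne, C5 carries the ethyl group and C4 carries only its hydrogen. Two new bonds close a ring of five atoms: C7-C5 and O9-C4. Meanwhile C7-N1 drops to a single bond, and C4-C5 drops from a triple to a double bond.

The step drawn here, read from left to right, is a 1,3-dipolar cycloaddition of a nitrone to an alkyne.

What would you guess from the structures alone? The forecaster reasoned that an alkyne with no activating group would offer only a mediocre orbital match. It expected the nitrone carbon to prefer the terminal alkyne carbon, so the path drawn here should carry a somewhat raised barrier. The forecaster concluded that the barrier should lie mid-range for unactivated alkynes, nudged upward. The forecaster reasoned that losing two pi bonds and gaining two new single bonds would make the reaction energy strongly negative, and that the weak nitrogen-oxygen bond would temper this somewhat.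

Now you need a convention. The setting, unless another is named: electronic energy, ωB97M-V/def2-TZVP//B3LYP-D3(BJ)/def2-SVP, the gas phase, with a barrier measured from the separated molecules.

The barrier then comes out as a 16.0 kcal/mol barrier at ωB97M-V/def2-TZVP//B3LYP-D3(BJ)/def2-SVP in the gas phase, in electronic energy, above the separated molecules. The blind forecast of 17.0 kcal/mol for the barrier in electronic energy above the separated molecules at ωB97M-V/def2-TZVP//B3LYP-D3(BJ)/def2-SVP in the gas phase came out 1.0 kcal/mol too high, which counts as a hit.

From where do you count? The two partners also form a complex, and the path starting there has a 20.6 kcal/mol barrier at ωB97M-V/def2-TZVP//B3LYP-D3(BJ)/def2-SVP in the gas phase, in electronic energy, above the complex of the two partners.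

How far apart do the two zeros lie at the level of the geometries? Counted from the complex of the two partners the barrier in electronic energy at B3LYP-D3(BJ)/def2-SVP in the gas phase is 6.5 kcal/mol higher than counted from the separated molecules. One caution: in a basis of this size each partner borrows the other's basis functions once the two are close, which lowers the complex and the transition state by a few kcal/mol against the separated molecules (basis-set superposition).

Now hold the structures fixed and change the method. With the saddle point and the minima on both sides kept as optimised at B3LYP-D3(BJ)/def2-SVP, the barrier in electronic energy above the separated molecules in the gas phase comes to 11.1 kcal/mol at B3LYP-D3(BJ)/def2-SVP, 16.7 kcal/mol at B3LYP/6-31G(d), 17.2 kcal/mol at M06-2X/def2-TZVP, 13.4 kcal/mol at ωB97X-D/def2-SVP and 16.0 kcal/mol at ωB97M-V/def2-TZVP. Read as a shift, going from B3LYP-D3(BJ)/def2-SVP to B3LYP/6-31G(d)//B3LYP-D3(BJ)/def2-SVP, in electronic energy in the gas phase, raises the barrier, counted from the separated molecules, by 5.6 kcal/mol. Likewise, going from B3LYP-D3(BJ)/def2-SVP to M06-2X/def2-TZVP//B3LYP-D3(BJ)/def2-SVP, in electronic energy in the gas phase, raises the barrier, counted from the separated molecules, by 6.1 kcal/mol, and going from B3LYP-D3(BJ)/def2-SVP to ωB97X-D/def2-SVP//B3LYP-D3(BJ)/def2-SVP, in electronic energy in the gas phase, raises the barrier, counted from the separated molecules, by 2.3 kcal/mol.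

What does a surrounding continuum do? Going from the gas phase to a conductor-like polarizable continuum model of acetonitrile at B3LYP-D3(BJ)/def2-SVP, in electronic energy, raises the barrier, counted from the separated molecules, by 2.9 kcal/mol, and going from the gas phase to the SMD (solvation model based on density) continuum model of acetonitrile at B3LYP-D3(BJ)/def2-SVP, in electronic energy, raises the barrier, counted from the separated molecules, by 2.1 kcal/mol. Then going from the gas phase to a conductor-like polarizable continuum model of toluene at B3LYP-D3(BJ)/def2-SVP, in electronic energy, raises the barrier, counted from the separated molecules, by 1.6 kcal/mol, and going from the gas phase to the SMD (solvation model based on density) continuum model of toluene at B3LYP-D3(BJ)/def2-SVP, in electronic energy, raises the barrier, counted from the separated molecules, by 1.4 kcal/mol.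

Where does the step lead? The path has a reaction energy of -41.1 kcal/mol at ωB97M-V/def2-TZVP//B3LYP-D3(BJ)/def2-SVP in the gas phase, in electronic energy, between the minima at the two ends of the path. The step shows a reaction energy of -38.9 kcal/mol at B3LYP-D3(BJ)/def2-SVP in the gas phase, in electronic energy, between the minima at the two ends of the path. The calculation gives a reaction energy of -48.9 kcal/mol at ωB97M-V/def2-TZVP//B3LYP-D3(BJ)/def2-SVP in the gas phase, in electronic energy, between the separate, relaxed molecules of the two sides. The blind forecast of -38.0 kcal/mol for the reaction energy in electronic energy between the separate, relaxed molecules of the two sides at ωB97M-V/def2-TZVP//B3LYP-D3(BJ)/def2-SVP in the gas phase came out 10.9 kcal/mol too high.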